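I start with the rings. A benzene ring is joined directly to a ring carbon of a pyrrolidine, and a cyclopentane ring hangs off the benzene through an ether oxygen, beside a methoxy group. I draw it: `c1c(cc(OC2CCCC2)c(c1)OC)[C@H]1C[CH2:2][N:6]([CH2:3]1)[C:7]([NH2:5])=[O:1]`. A neural network potential named OrbMol v2 supplied the energies and coordinates. Now I look for the part that moves. N6 is the pyrrolidine nitrogen, with C2 and C3 as its ring neighbours. C7 sits on N6 and carries O1 and N5, and N5 ends the chain as an amino group with H5 on it. What happens here is a rotation around the carbon-nitrogen bond of a urea. The aryl end rides along, far from the axis. On C7 I see O1 and N5; on N6 I see C2 and C3. I picture the pyrrolidine ring swinging as a whole against the carbonyl. The drawing leaves things open. Which ring carbon faces O1 at each end? Does N6 stay flat when the carbonyl turns away? Does the C7-N5 bond answer when C7-N6 gives way? How high is the climb? I follow the ring carbons first. C3 and C2 trade places: C3 is on the side of O1 in the starting form, C2 in the final form. In the starting form the dihedral angle O1-C7-N6-C2 is about 160°, at the top of the barrier 62°, in the final form about 0°. The torsion angle O1-C7-N6-C3 moves from about 10° through -61° at the top of the barrier to about -160°. At the top of the barrier both groups on N6 lean toward O1, one on each face of the carbonyl plane. Now I check the axis and its nitrogen. At the top of the barrier C7-N6 stands at 1.43 Å; it is 1.36 Å in the starting form and 1.36 Å in the final form. In the starting form the sum of the three bond angles at N6 is 355°, at the top of the barrier about 335°, in the final form 356°. The potential was fitted to ωB97M-V/def2-TZVPD. I turn to the amino end. C7-N5 runs from 1.38 Å in the starting form to 1.35 Å at the top of the barrier and to 1.38 Å in the final form. The departure from flat about C7-N5 reads about 0° at the top of the barrier, against about 15° in the starting form and about 15° in the final form. Last come the energies. Values are gas-phase electronic energy, measured from the starting minimum. I read a climb of 10.9 kcal/mol to the saddle point. The barrier is that of one starting conformer. End minus start comes to 0.4 kcal/mol, and the two count as level. Just one of the two paths over the top was computed.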